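Before any energy, what do the structures themselves show? The reaction as drawn is `C1CC1[C:2]#[N+:1][O-:9].COB(OC)[C:3]#[CH:5]>>COB(OC)[c:3]1[o:9][n:1][c:2](C2CC2)[cH:5]1`. One partner has a cyclopropyl ring on C2, and C2 is joined to N1, which carries O9. The other partner has a boron atom with two methoxy groups on C3, and its other alkyne carbon, C5, bears a hydrogen. The step drawn here, read from left to right, is a 1,3-dipolar cycloaddition of a nitrile oxide to an alkyne. Two bonds must form, C2-C5 and O9-C3. The product holds a ring of five atoms. Boron stays on C3, and the cyclopropyl ring stays on C2.

What could be said of the energies from this alone? The forecaster thought the cyclopropyl group on C2 should offer little resistance. The forecaster judged the boron group comfortable on the carbon that receives the oxygen. The forecaster reasoned that the alkyne would have to distort more than an alkene, so that the barrier should sit a little above the alkene's. The forecaster reasoned that two pi bonds would become two sigma bonds in this step. It expected the new ring to add further stabilisation, so the products should lie below the reactants.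

That is an argument, and a sceptic wants a number with defined terms. Before any figure is trusted, those terms must be fixed: unless something else is named, barriers are counted from the separated molecules and given in electronic energy, in the gas phase, at ωB97M-V/def2-TZVP//B3LYP-D3(BJ)/def2-SVP. With them in place, the calculation arrives at a barrier that comes to 10.5 kcal/mol above the separated molecules, in electronic energy at ωB97M-V/def2-TZVP//B3LYP-D3(BJ)/def2-SVP in the gas phase. The blind forecast of 13.0 kcal/mol for the barrier in electronic energy above the separated molecules at ωB97M-V/def2-TZVP//B3LYP-D3(BJ)/def2-SVP in the gas phase came out 2.5 kcal/mol too high.

But is the separated pair the right start? The two partners also form a complex at the reactant end of the path, and that minimum is a starting point of its own. From that start the path meets a barrier that comes to 18.4 kcal/mol above the complex of the two partners, in electronic energy at ωB97M-V/def2-TZVP//B3LYP-D3(BJ)/def2-SVP in the gas phase. How far apart do the two zeros lie with the method that shaped the geometries? Counted from the complex of the two partners the barrier in electronic energy at B3LYP-D3(BJ)/def2-SVP in the gas phase is 10.7 kcal/mol higher than counted from the separated molecules. The depth of the complex is no sharp number here: in a double-zeta basis close partners borrow each other's basis functions, and that lowers both the complex and the transition state by a few kcal/mol against the separated molecules.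

Does the method move the figure as well? Keep the geometries and change only the energy evaluation. The barrier in electronic energy above the separated molecules in the gas phase, always with the saddle point and the minima on both sides as optimised at B3LYP-D3(BJ)/def2-SVP, comes to 5.4 kcal/mol at B3LYP-D3(BJ)/def2-SVP, 10.5 kcal/mol at B3LYP/6-31G(d), 13.3 kcal/mol at M06-2X/def2-TZVP, 9.5 kcal/mol at ωB97X-D/def2-SVP and 10.5 kcal/mol at ωB97M-V/def2-TZVP. Each of these can also be read against the geometry's own method, one at a time. Set against B3LYP-D3(BJ)/def2-SVP, B3LYP/6-31G(d)//B3LYP-D3(BJ)/def2-SVP raises the barrier, counted from the separated molecules, by 5.1 kcal/mol; both barriers are in electronic energy in the gas phase. Next, set against B3LYP-D3(BJ)/def2-SVP, ωB97X-D/def2-SVP//B3LYP-D3(BJ)/def2-SVP raises the barrier, counted from the separated molecules, by 4.1 kcal/mol; both barriers are in electronic energy in the gas phase. Finally, set against B3LYP-D3(BJ)/def2-SVP, M06-2X/def2-TZVP//B3LYP-D3(BJ)/def2-SVP raises the barrier, counted from the separated molecules, by 7.9 kcal/mol; both barriers are in electronic energy in the gas phase.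

Where does the step lead, once the ring is closed? The step has a -80.8 kcal/mol reaction energy between the separate, relaxed molecules of the two sides, in electronic energy at ωB97M-V/def2-TZVP//B3LYP-D3(BJ)/def2-SVP in the gas phase. The blind forecast of -66.0 kcal/mol for the reaction energy in electronic energy between the separate, relaxed molecules of the two sides at ωB97M-V/def2-TZVP//B3LYP-D3(BJ)/def2-SVP in the gas phase came out 14.8 kcal/mol too high. The path has a -72.9 kcal/mol reaction energy between the minima at the two ends of the path, in electronic energy at ωB97M-V/def2-TZVP//B3LYP-D3(BJ)/def2-SVP in the gas phase. A further figure is a -68.5 kcal/mol reaction energy between the minima at the two ends of the path, in electronic energy at B3LYP-D3(BJ)/def2-SVP in the gas phase.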